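`C[Si](C)(C)C[C@H:1]1[CH:2]=[N:7][CH2:8]1>>C[Si](C)(C)C/[CH:1]=[CH:2]/[N:7]=[CH2:8]`

`CC(C)[C@H:1]1[CH:2]=[N:7][CH2:8]1>>CC(C)/[CH:1]=[CH:2]/[N:7]=[CH2:8]`

The two reactions drawn here belong to one class: read from left to right, each is a four-electron ring opening of a 1-azetine.

The one change between the two structures is the group on C1. In the (trimethylsilyl)methyl member that group is a methylene carrying a silicon with three methyl groups; in the isopropyl member it is a carbon carrying two methyl groups and a hydrogen. Each reactant is a four-membered ring of three carbons and one nitrogen. Its atoms run C1, C2, N7, C8 and back to C1, with a double bond between C2 and N7. In both reactions C1-C8 breaks and the ring opens, and no new bond forms between separate atoms. C1-C2 rises to a double bond, N7-C8 rises to a double bond, and C2-N7 drops to a single bond. The changed group therefore stands directly on an atom that loses a bond. Each product is an open chain running from the methylene end C8 through N7 and C2 to C1, with the group drawn trans to N7 across the new double bond.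

Gaps of 1.0 kcal/mol or less are left uncalled; the two barriers have one kind of zero: the reactant at its lowest located minimum; one set of geometries, from the gas phase, serves both media; every barrier below is an electronic energy at B3LYP-D3(BJ)/def2-SVP. In the gas phase the calculation gives 30.1 kcal/mol for the (trimethylsilyl)methyl member and 33.2 kcal/mol for the isopropyl member, a gap of 3.1 kcal/mol with the (trimethylsilyl)methyl member as the lower. In a conductor-like polarizable continuum model of acetonitrile one finds a barrier of 30.0 kcal/mol for the (trimethylsilyl)methyl member and of 33.4 kcal/mol for the isopropyl member; the gap is 3.4 kcal/mol, and the lower barrier is the (trimethylsilyl)methyl member's. The change from the gas phase to the conductor-like model of acetonitrile moves the (trimethylsilyl)methyl member's barrier by -0.1 kcal/mol and the isopropyl member's by +0.2 kcal/mol; with its sign, as the isopropyl member's barrier less the (trimethylsilyl)methyl member's, the gap reads +3.1 kcal/mol and then +3.4 kcal/mol: a move of 0.3 kcal/mol. For the 399 pairs counted in this class, which 336 reactions make up, the sizes of the moves have these medians: 0.4 kcal/mol for a barrier, 0.4 kcal/mol for a gap; for eight of ten gaps the move is 0.9 kcal/mol or less; of the 266 pairs whose gap is called in the gas phase, the order is kept in the conductor-like model of acetonitrile by 248, turned round by none and too close to call for 18; this pair is among those counted. If a further pair of this class is in question, take the gap in the gas phase as the estimate of the gap in the conductor-like model of acetonitrile, usually to within 0.9 kcal/mol; a single barrier moves no further here than a gap: 0.4 kcal/mol in the median against 0.4 kcal/mol; what is counted is how the change of medium carries through a pair, not the error of the continuum model. Worked on this pair: a move of 0.3 kcal/mol, within the 0.9 kcal/mol that eight of ten keep; the pair's order holds: the (trimethylsilyl)methyl member has the lower barrier in the gas phase and in the conductor-like model of acetonitrile.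

How often such an estimate holds was counted on some computed cases of the class; for further cases it may hold less often.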